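`COC(=O)C[N+:4](=[CH2:3])[O-:1].C[C:8](CO)=[CH2:2]`

Student: When the group on C8 of the alkene changes in this ring-forming addition, what else changes along with the barrier?

Tutor: Let us sharpen that into one question: of the reaction energy, the two forming distances and the charges on the alkene carbons, which go along with the barrier across these four members, and how closely?

We begin with the hydroxymethyl member as drawn: `COC(=O)C[N+:4](=[CH2:3])[O-:1].C[C:8](CO)=[CH2:2]>>COC(=O)C[N:4]1[CH2:3][C@@:8](C)(CO)[CH2:2][O:1]1`. The dipole is `[CH2:3]=[N+:4]([O-:1])CC(=O)OC`, and its partner is the alkene `[CH2:2]=[C:8](C)CO`. Read the labels with care. O1 is the negatively charged oxygen of the dipole, N4 is its positively charged nitrogen and C3 is its methylene carbon. On the alkene, C2 is the methylene end and C8 is the carbon that bears the substituents. Two bonds form, O1-C2 and C3-C8. The reacting atoms O1, C2, C8, C3 and N4 make a ring of five atoms at the transition state. C3-N4 drops to a single bond, and so does C8-C2.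

All four members share that dipole, those two new bonds and a methyl group on C8. What differs is the second group on C8, which therefore stands directly on a reacting atom. The trifluoromethyl member uses `[CH2:2]=[C:8](C)C(F)(F)F`, the methoxy member uses `[CH2:2]=[C:8](C)OC` and the ethyl member uses `[CH2:2]=[C:8](C)CC`. As drawn, the members fall into two groups. In the hydroxymethyl, trifluoromethyl and ethyl members, the group is joined to C8 through a carbon atom. In the methoxy member, it is joined to C8 through an oxygen atom.

How high is the climb for each member? To set the scale, energies are given in electronic energy at ωB97M-V/def2-TZVP//B3LYP-D3(BJ)/def2-SVP in the gas phase and a barrier is counted from the separated molecules, unless something else is named. In the calculation, in rising order of the barrier in electronic energy above the separated molecules at ωB97M-V/def2-TZVP//B3LYP-D3(BJ)/def2-SVP in the gas phase: the trifluoromethyl member, 9.8 kcal/mol; the hydroxymethyl member, 14.1 kcal/mol; the ethyl member, 16.3 kcal/mol; the methoxy member, 22.0 kcal/mol. The series spans a range of 12.2 kcal/mol between the lowest and the highest value of the barrier in electronic energy above the separated molecules at ωB97M-V/def2-TZVP//B3LYP-D3(BJ)/def2-SVP in the gas phase in the series.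

Now we can take the candidates one at a time, beginning with the energy of the whole reaction. For the computed reactions, in rising order of the reaction energy in electronic energy between the separate, relaxed molecules of the two sides at ωB97M-V/def2-TZVP//B3LYP-D3(BJ)/def2-SVP in the gas phase: the hydroxymethyl member, -38.6 kcal/mol; the trifluoromethyl member, -36.8 kcal/mol; the ethyl member, -35.5 kcal/mol; the methoxy member, -29.9 kcal/mol. Does the reaction energy go along with the barrier here?

Among the four members, in five of the six pairs that differ in both, the lower barrier in electronic energy above the separated molecules at ωB97M-V/def2-TZVP//B3LYP-D3(BJ)/def2-SVP in the gas phase goes with the lower reaction energy between the separate, relaxed molecules of the two sides, in the other one with the higher.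

Now the distance C3-C8 at the transition state. In the optimised structures, in rising order of the length of C3-C8 at the transition state: the methoxy member, 2.10 Å; the hydroxymethyl member, 2.15 Å, and the ethyl member, 2.16 Å, about the same; the trifluoromethyl member, 2.22 Å. Does that distance go along with the barrier?

Among the four members, in every pair that differs in both, the lower barrier in electronic energy above the separated molecules at ωB97M-V/def2-TZVP//B3LYP-D3(BJ)/def2-SVP in the gas phase goes with the longer C3-C8 distance at the transition state; in one further pair the barrier differs though that distance does not.

The other new bond is O1-C2. In the same structures, in rising order of the length of O1-C2 at the transition state: the trifluoromethyl member, 2.06 Å; the hydroxymethyl member, 2.10 Å; the methoxy member, 2.14 Å, and the ethyl member, 2.15 Å, about the same.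

Two further questions remain: where each transition state stands on its path, and how the charge is spread over the alkene carbons. By bond order is meant the Wiberg bond order in the IAO basis, by charge the IAO charge, at B3LYP-D3(BJ)/def2-SVP. Where does each member stand? The transition state of the trifluoromethyl member is early, and the transition state of the ethyl member is early. Also, the transition state of the hydroxymethyl member is central, and the transition state of the methoxy member is central. Looking at the two new bonds in the trifluoromethyl member, O1-C2 and C3-C8 are about equally far along at the transition state of the trifluoromethyl member.

Last come the two alkene carbons, beginning with the methylene end. In the calculation's structures, in rising order of the charge on C2 at the transition state: the methoxy member, -0.27 e; the ethyl member, -0.23 e, and the hydroxymethyl member, -0.23 e, about the same; the trifluoromethyl member, -0.20 e. At the carbon that carries the varied group, in rising order of the charge on C8 at the transition state: the trifluoromethyl member, -0.10 e; the hydroxymethyl member, -0.04 e; the ethyl member, -0.01 e; the methoxy member, 0.17 e. Does the charge on C8 go along with the barrier?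

Among the four members, the charge on C8 at the transition state becomes more positive as the barrier in electronic energy above the separated molecules at ωB97M-V/def2-TZVP//B3LYP-D3(BJ)/def2-SVP in the gas phase rises.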